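Which bonds change in the step below, and how high is its barrier? In `Fc1ccc[c:3]([S@@+:8]([CH2-:6])[CH2:4][CH3:7])c1>>Fc1ccc[c:3]([S:8][CH3:6])c1.[CH2:4]=[CH2:7]`, every reacting atom belongs to a group on one sulfur: S8 bears a positive formal charge and holds a meta-fluorophenyl ring through C3, an ethyl group through C4, and the methylene carbon C6, which bears a negative formal charge and two hydrogens. C4 is the methylene carbon of the ethyl group, and its neighbour C7 is the methyl carbon, bearing H7 and two further hydrogens. The step drawn here, read from left to right, is an alpha',beta elimination of a free sulfonium ylide over five centres, the ylide carbon taking the beta hydrogen, giving an alkene and a sulfide. H7 passes from C7 to C6: the H7-C7 bond breaks and the H7-C6 bond forms. The C4-S8 bond breaks as well, which detaches the two ethyl carbons from sulfur, and C7-C4 rises to a double bond. C6, with the former H7 on it, is now a methyl group on S8, a neutral sulfide sulfur that holds this methyl group and the aryl ring, and C4 and C7 leave as ethylene. Gas phase, electronic energies, barriers from the reactant at its lowest located minimum; the geometries come from B3LYP-D3(BJ)/def2-SVP. +0.2 kcal/mol: by so much this step's barrier moves from B3LYP/def2-SVP, 12.0 kcal/mol, to B3LYP-D3(BJ)/def2-SVP, 12.2 kcal/mol. Computed alike, 62 steps of its class show a median move of +0.2 kcal/mol; between -0.9 kcal/mol and +0.8 kcal/mol fall eight of ten moves: this step lies inside that span. At +0.2 kcal/mol the class's median move adds little, so the allowance matters most; take what B3LYP/def2-SVP gives for the barrier of a next step computed alike, add the class's median, and the result estimates the B3LYP-D3(BJ)/def2-SVP barrier within an allowance of 1.1 kcal/mol: eight of ten or more of the steps counted came within the allowance. Left as they are, this step's two barriers are 0.2 kcal/mol apart; the median puts the sum at 12.2 kcal/mol, a distance of 0.0 kcal/mol: within the allowance. This step does not belong to the 62 steps counted. With the geometries unchanged, a better level, ωB97M-V/def2-TZVP, gives this step a barrier of 20.7 kcal/mol.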